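Look at `C=[C:3]([OH:5])/[CH:4]=[CH:6]/O` and its product `C=[C:3]=[CH:4][CH:6](O)[OH:5]` the way the forecaster did, with nothing but the drawings. The forecaster thought at once of a hydroxyl group wandering across three carbons. You can read the bond changes off the structures yourself. C3-O5 breaks. C6-O5 forms. The oxygen keeps its hydrogen throughout, and C6 ends up carrying two hydroxyl groups, while C3 becomes the middle carbon of an allene.

What shape must the transition state have? One oxygen is tied to both ends of the chain C3, C4, C6, so the reacting atoms close a ring of four.

The forecaster reasoned that a thermal shift of this kind through four centres would be orbitally disfavoured. It reasoned that the saddle point should carry charge separation, like an allyl cation held against a hydroxide. The forecaster expected the second hydroxyl group on C6 to steady positive charge there, and it expected the methylene end next to C3 to spread charge as well. It judged that neither should make up for the cost of such a migration, so the climb was expected to be steep. For the geometry, the forecaster pictured the oxygen as a symmetric bridge. It therefore expected both carbon-oxygen distances to be stretched by a good margin and to lie close to each other. The forecaster concluded that a transition state with two balanced partial bonds should count as central.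

Now to the calculation. Where does the oxygen sit at the saddle point? The calculation gives 1.79 Å for C6-O5 and 1.76 Å for C3-O5 at the transition state. For reference, the path starts with C3-O5 at 1.37 Å at the reactant end of the path and closes with C6-O5 at 1.40 Å at the product end of the path. The saddle point has a single imaginary frequency of 694i cm-1.

How much bonding is left in those two contacts? A word on terms: by bond order is meant the Wiberg bond order in the IAO basis, by charge the IAO charge, at B3LYP-D3(BJ)/def2-SVP. The calculation finds a C6-O5 bond order of 0.54 at the transition state and a C3-O5 bond order of 0.56. Along the carbon chain it finds a C6-C4 bond order of 1.15 and a C3-C4 bond order of 1.48. On average, the two forming and breaking bonds have made 50% of their change in bond order on average. As for the course of events, along the path the bonds change in one stage.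

What about the charges the forecaster had in mind? At C6 the calculation gives a charge of 0.06 e on C6 at the reactant end of the path and then a charge of 0.27 e on C6 at the transition state. On the oxygen it gives a charge of -0.48 e on O5 at the reactant end of the path and then a charge of -0.49 e on O5 at the transition state.

How high is the climb? A convention comes before the answer: energies are given in electronic energy at ωB97M-V/def2-TZVP//B3LYP-D3(BJ)/def2-SVP in the gas phase, unless something else is named, and a barrier is counted from the minimum at the reactant end of the path. The calculation gives a barrier of 70.9 kcal/mol in electronic energy above the minimum at the reactant end of the path at ωB97M-V/def2-TZVP//B3LYP-D3(BJ)/def2-SVP in the gas phase. Across the whole step it gives a reaction energy of 10.9 kcal/mol in electronic energy between the minima at the two ends of the path at ωB97M-V/def2-TZVP//B3LYP-D3(BJ)/def2-SVP in the gas phase.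

Now take the guesses one at a time with me. On the forming bond, the blind forecast of 2.00 Å for C6-O5 at the transition state came out 0.21 Å too long. On the breaking bond, the forecast of 1.95 Å for C3-O5 came out 0.19 Å too long. On the character of the saddle point, the blind forecast that the transition state would be central holds: this is a central transition state. On the height, the blind forecast of 58.0 kcal/mol for the barrier in electronic energy above the minimum at the reactant end of the path at ωB97M-V/def2-TZVP//B3LYP-D3(BJ)/def2-SVP in the gas phase came out 12.9 kcal/mol too low.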